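Which bonds does the step `C/[CH:7]=[N+:8](/C)[O-:5].C/[CH:2]=[N:3]/C>>C[C@H:7]1[N:8](C)[O:5][N:3](C)[C@@H:2]1C` make, and what does its calculation say for a further step of the same class? In the nitrone `C/[CH:7]=[N+:8](/C)[O-:5]`, C7 carries a methyl group and a hydrogen and is double-bonded to N8; N8 carries a methyl group and the formal positive charge, and O5 on N8 has the formal negative charge. In the imine `C/[CH:2]=[N:3]/C`, C2 carries a methyl group and a hydrogen and is double-bonded to N3, which carries a methyl group. The product is `C[C@H:7]1[N:8](C)[O:5][N:3](C)[C@@H:2]1C`. As drawn, from left to right, this step is a 1,3-dipolar cycloaddition of a nitrone to an imine. This way round is one of two ways in which these two partners could add; calculation alone does not settle which way such partners take in an experiment. The new bonds are C7-C2 and O5-N3. C7-N8 drops to a single bond, and C2-N3 drops to a single bond. The formal charges on N8 and O5 are gone. O5 now stands between N8 and N3. The product holds one five-membered ring with two nitrogens and one oxygen in it. C7 and C2 are stereocentres as drawn in the product. Both levels are run on one set of geometries, from B3LYP-D3(BJ)/def2-SVP; each reaction energy is taken between the separate, relaxed molecules of the two sides; the comparison is of electronic energies in the gas phase. For this step the calculation gives a reaction energy of 5.3 kcal/mol at B3LYP-D3(BJ)/def2-SVP and of 12.2 kcal/mol at B3LYP-D3(BJ)/def2-TZVP; the shift is +6.9 kcal/mol. Over 73 counted steps of this class, the shift has a median of +7.7 kcal/mol, eight of ten from +6.9 kcal/mol to +9.6 kcal/mol; not among those counted, this step lies at the lower end of that span. For a further step in this class, add 7.7 kcal/mol to the value at B3LYP-D3(BJ)/def2-SVP, and the result estimates that step's reaction energy at B3LYP-D3(BJ)/def2-TZVP, with a margin of 1.9 kcal/mol, as far as that span reaches from the median; such a margin covers the move from one level to the other and says nothing of the error left at the second. Applied to this step, the rule turns 5.3 kcal/mol into 13.0 kcal/mol (plus 7.7 kcal/mol); the calculation at B3LYP-D3(BJ)/def2-TZVP has 12.2 kcal/mol, 0.8 kcal/mol away, inside the margin. On the same geometries the more reliable ωB97M-V/def2-TZVP gives this step a reaction energy of +1.9 kcal/mol.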